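How far apart are the two reacting carbons at the transition state? I write the step down: `c1cccc2c(C(=O)N(C[CH:2]=[CH2:1])c3c(N4CCNCC4)ccc([c:7]3)Br)cccc21>>C1CNCCN1c1ccc([c:7]2c1N(C[CH:2][CH2:1]2)C(c1c2ccccc2ccc1)=O)Br`. I read the left side. C7 is a ring carbon with an open valence and no hydrogen. One neighbour of C7 is the ring carbon bearing bromine. The other neighbour is the ring carbon bearing the amide nitrogen. Beyond that carbon, the next ring carbon bears a piperazine. The amide nitrogen also carries the naphthalene carbonyl and the allyl group. I trace the allyl group: a methylene, then C2, then the terminal C1, with a double bond between C2 and C1.

As drawn, the step is a closure of a six-membered ring by an aryl radical on an allyl group.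

Now the right side. C1-C7 forms. C1-C2 becomes single. C2 carries the open valence in the product. Those are the changes I have to follow. How far apart do C1 and C7 stand at the transition state? How much has the alkene stretched there? I take the alkene and find C1-C2 of length 1.32 Å at the reactant end of the path. Now the saddle point. The optimised structure has C1-C7 of length 2.33 Å at the saddle point, with a C1-C2 separation of 1.35 Å at the saddle point. Then the closed ring. The calculation finds a C1-C7 distance of 1.51 Å in the path's last minimum, with C1-C2 of length 1.49 Å at the path's product end.

I turn to the energies. For these, gas-phase electronic energy is meant, counted from the starting minimum. Energies and geometries come from OrbMol v2, which is a neural network potential. How high is the climb? I get a barrier that comes to 4.2 kcal/mol. And where does the step land? I arrive at a reaction energy that comes to -40.5 kcal/mol between the minima at either end. The barrier rests on one starting conformer. The potential stands in for ωB97M-V/def2-TZVPD.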